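A forecaster working from this step alone could see the drawn structures and the bonds that change, but could see no number of the calculation. The reaction as drawn is `CC/[CH:6]=[N+:4](\C)[CH2-:2].C/[CH:3]=[CH:1]\OC(F)(F)F>>CC[C@H:6]1[N:4](C)[CH2:2][C@H:1](OC(F)(F)F)[C@@H:3]1C`. The step drawn here, read from left to right, is a 1,3-dipolar cycloaddition of an azomethine ylide to an alkene. Partner A is `[CH2-:2]/[N+:4](C)=[CH:6]/CC`, which bears C2, N4 and C6, and partner B is `C/[CH:3]=[CH:1]\OC(F)(F)F`, which bears C1 and C3. In partner A, N4 stands between C2 and C6, carries a methyl group and has a formal positive charge. C2 is a methylene end with a formal negative charge, and C6 carries an ethyl group. In partner B, C3 carries a methyl group and C1 carries the trifluoromethoxy group through its oxygen. Two bonds form, C6-C3 and C2-C1. C6-N4 drops to a single bond, and C3-C1 drops to a single bond. The product holds a ring of five atoms: N4, C2, C1, C3 and C6.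

The forecaster reasoned that partner A lacked a stabilizing acceptor group and would react through its filled frontier orbital. The forecaster judged that the trifluoromethoxy group would leave partner B neither strongly activated nor strongly deactivated. The forecaster concluded that the barrier would lie a little above that of a bare alkene and well below that of a strongly mismatched pair. The two new bonds were expected to form to different extents. The forecaster reasoned that C2 would carry the larger orbital coefficient and that C1 would be the more electrophilic end of the double bond. That pairing should give C2-C1 a head start and a clearly shorter distance at the transition state. C6-C3 was expected to form later and to stay longer, with an ethyl group on C6 and a methyl group on C3. Both distances were expected to stay well beyond single-bond lengths. The ylide should be only partly pyramidalized and the alkene only partly bent, so the geometry should remain closer to the reactants than to the ring. The forecaster concluded that the transition state would be early.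

The calculation locates an exo transition state, with the methyl group as the reference group on the alkene, in which the reacting atoms form a ring of five atoms. This saddle point has a single imaginary frequency of 164i cm-1. C6-C3 makes up 43% of the stretching of the two forming bonds in the imaginary mode, and C2-C1 makes up 57% of the stretching of the two forming bonds in the imaginary mode. The optimised structure has a C6-C3 distance of 2.56 Å at the transition state; the forecast of 2.40 Å for C6-C3 came out 0.16 Å too short. The second forming bond shows a C2-C1 distance of 2.57 Å; the forecast of 2.15 Å for C2-C1 came out 0.42 Å too short. C6-C3 at the transition state, 2.56 Å, and C2-C1, 2.57 Å, are about the same. For scale, the ring shows a C6-C3 distance of 1.55 Å at the product end of the path and a C2-C1 distance of 1.55 Å.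

With the geometry settled, the height of the saddle point comes next. Unless the sentence names something else, read every energy as electronic energy at ωB97M-V/def2-TZVP on geometries from B3LYP-D3(BJ)/def2-SVP in the gas phase and every barrier as measured from the separated molecules. The climb onto the saddle point comes out as a barrier of 2.2 kcal/mol at ωB97M-V/def2-TZVP//B3LYP-D3(BJ)/def2-SVP in the gas phase, in electronic energy, above the complex of the two partners. The same saddle point also carries a barrier of -2.9 kcal/mol at ωB97M-V/def2-TZVP//B3LYP-D3(BJ)/def2-SVP in the gas phase, in electronic energy, above the separated molecules; the blind forecast of 16.0 kcal/mol for the barrier in electronic energy above the separated molecules at ωB97M-V/def2-TZVP//B3LYP-D3(BJ)/def2-SVP in the gas phase came out 18.9 kcal/mol too high. Counted from the separated molecules this barrier is negative: the two first bind to a complex 5.1 kcal/mol below them, and the saddle point still lies below where they started. Over the step as a whole, the calculation has a reaction energy of -79.5 kcal/mol at ωB97M-V/def2-TZVP//B3LYP-D3(BJ)/def2-SVP in the gas phase, in electronic energy, between the separate, relaxed molecules of the two sides.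

The electrons of the saddle point are the remaining question. Turning to them, bond orders are Wiberg bond orders in the IAO basis and charges are IAO charges, at B3LYP-D3(BJ)/def2-SVP. The two forming bonds show a bond order of 0.19 for C6-C3 at the transition state and a bond order of 0.19 for C2-C1. Among the bonds already present, the saddle point has a bond order of 1.34 for C6-N4, a bond order of 1.69 for C3-C1 and a bond order of 1.34 for C2-N4. Between the two molecules, partner A has given up 0.14 e of charge at the transition state, and partner B has taken up 0.14 e of charge at the transition state. The methylene end of partner A appears as C2 with a charge of -0.38 e at the reactant end of the path and as C2 with a charge of -0.32 e at the transition state. The oxygen-bearing end of partner B appears as C1 with a charge of 0.02 e at the reactant end of the path and as C1 with a charge of -0.01 e at the transition state. On average the two forming bonds stand at 15% of their change in bond order. C6-C3 and C2-C1 are about equally far along at the transition state. As to the position of the saddle point on the path, the blind forecast that the transition state would be early holds: this is an early transition state.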